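The bonds to track in `C[C@@H:5]1[CH2:2][C:8](c2ccoc2)=[N:9]1>>C/[CH:5]=[N:9]\[C:8](c1ccoc1)=[CH2:2]` are C2-C5, C2-C8, N9-C5 and C8-N9. As drawn, from left to right, this step is a four-electron ring opening of a 1-azetine.

C2-C5 breaks, and that is the one bond lost. No pair of atoms gets a new bond as drawn: the other three changes are changes of bond order between atoms that are already neighbours.

The reactant is a four-membered ring of C5, C2, C8 and N9, and its one double bond is C8-N9. C5 is the stereocentre of the ring: it carries a methyl group and one hydrogen and is joined to C2 and N9. C2 is a ring methylene with two hydrogens, lying between C5 and C8. C8 carries a furan ring, attached through the ring carbon next but one to the furan oxygen, and has no hydrogen. N9 has no substituent; its two neighbours are C8 and C5. The methyl group on C5 and the furan ring on C8 are the only substituents at the reacting atoms, and no bond of the furan ring changes.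

Cutting C2-C5 opens the four-membered ring, and the product is an open chain running C5, N9, C8, C2. N9-C5 rises to a double bond, C2-C8 rises to a double bond, and C8-N9 drops to a single bond. C5 is now an imine carbon with its methyl group and one hydrogen, and the stereocentre is gone. C2 is a terminal methylene. As drawn, the methyl group and C8 stand on the same side of the N9-C5 double bond.

Barriers from the reactant at its lowest located minimum, in electronic energy, in the gas phase, on geometries optimised at B3LYP-D3(BJ)/def2-SVP. This step's barrier reads 38.3 kcal/mol at B3LYP-D3(BJ)/def2-SVP and 41.8 kcal/mol at ωB97M-V/def2-TZVP, a move by +3.5 kcal/mol. Among the 328 steps of its class computed alike the median move is +3.7 kcal/mol; between +2.7 kcal/mol and +5.3 kcal/mol lie eight of ten: this step lies inside that span. A next step of this class computed alike: its barrier at B3LYP-D3(BJ)/def2-SVP plus the class's median, give or take 1.6 kcal/mol, is what to expect at ωB97M-V/def2-TZVP: it held in eight of ten or more of these steps. Tried on this step: 42.0 kcal/mol expected, 41.8 kcal/mol found at ωB97M-V/def2-TZVP: off by 0.2 kcal/mol, inside the allowance.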